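`COC[C@H]1[C@H](C(=O)OC)[C@@:3]2(C)[N:6]=[N:9][C@@H:5]1[N:8]=[N:4]2`

Notes to self, groups read off the drawing: C3 carries a methyl group and C5 a hydrogen, the ring carbon next to C3 carries the ester group, and the ring carbon next to C5 carries a methoxymethyl group. The reaction as drawn is `COC[C@H]1[C@H](C(=O)OC)[C@@:3]2(C)[N:6]=[N:9][C@@H:5]1[N:8]=[N:4]2>>COC[C@H]1[C@H](C(=O)OC)[C:3](C)=[N:6][N:9]=[CH:5]1.[N:8]#[N:4]`. The step drawn here, read from left to right, is a retro-Diels-Alder loss of dinitrogen from the bicyclic adduct of an azine and an alkene. On the left stands one molecule, a bicycle of eight ring atoms. C3 and C5 are its bridgeheads, linked by three bridges: the two substituted ring carbons, the N9-N6 unit and the N4-N8 unit, each nitrogen pair drawn with a double bond. On the right stand two molecules. One is dinitrogen, made of N4 and N8. The other is a monocycle of six ring atoms, with N6 and N9 adjacent in it. C3-N4 breaks and N8-C5 breaks, and the N4-N8 bridge leaves as its own molecule. No bond joins a pair of atoms that was unbonded on the left. The remaining changes lie between atoms already bonded. C3-N6 rises to a double bond, C5-N9 rises to a double bond, and N9-N6 drops to a single bond. N4-N8, double in the bicycle, is triple in dinitrogen. C3 and C5 each have four neighbours on the left and three on the right, and the stereo marks at these two carbons are gone from the product as drawn. Electronic energies in the gas phase are used throughout; reaction energies are differences between the separate, relaxed molecules of the two sides; one set of geometries, optimised at B3LYP-D3(BJ)/def2-SVP, serves both levels. From M06-2X/def2-TZVP to ωB97M-V/def2-TZVP this step's reaction energy goes from -39.4 kcal/mol to -36.9 kcal/mol: the reaction energy shifts by +2.5 kcal/mol. Over 538 counted steps of this class, the shift has a median of +2.1 kcal/mol, eight of ten from +1.8 kcal/mol to +2.5 kcal/mol; this step, one of those counted, lies at the upper end of that span. Given a further step of the class, its reaction energy at M06-2X/def2-TZVP plus 2.1 kcal/mol stands for the one at ωB97M-V/def2-TZVP, usually to within 0.4 kcal/mol, that span's farthest reach from its median; it is the shift's spread that the margin measures: how near either level comes to the true value is another matter. This step by the rule: -39.4 kcal/mol plus 2.1 kcal/mol comes to -37.3 kcal/mol; the value computed at ωB97M-V/def2-TZVP is -36.9 kcal/mol, a gap of 0.4 kcal/mol, inside the margin.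

How often such an estimate holds was counted on some computed cases of the class; for further cases it may hold less often.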